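Let us start with what the forecaster had in front of it: the two structures, the list of bonds that change, the level and the medium. It had no number from the calculation: no length, no charge, no energy. We stand where it stood, with one drawing and a marker in hand. On the board goes `C[C:8](C)([OH:3])[CH:4](N)[C:2](C)(C)C>>C[C:8](C)([CH:4](N)[OH:3])[C:2](C)(C)C`.

We read the left side. C8 carries two methyl groups and the hydroxyl oxygen O3. C8 is bonded to C4, which carries the amino group, one hydrogen and C2, the quaternary carbon of a tert-butyl group. Now we read the right side. O3 sits on C4 beside the amino group, and the tert-butyl carbon C2 sits on C8. C8-O3 breaks and C2-C4 breaks; C8-C2 forms and C4-O3 forms. The carbon-carbon bond joining C8 and C4 stays on both sides of the arrow. The reacting atoms form a ring of four atoms at the transition state.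

The forecaster reasoned that O3 and C2 would swap places across that retained bond in a single transition state. The forecaster argued that two sigma bonds would have to loosen at once while two new ones would still be incomplete. It expected the two migrating groups to have to pass each other. It also thought that bonding to the migrating tert-butyl carbon would be almost gone at the saddle point. The forecaster concluded that the barrier should stand above that of an ordinary single shift. The forecaster reasoned that the two migrations would be constrained to near symmetry, and it concluded that the saddle point should be central. It expected the forming C8-C2 bond to be still long there, and it expected the breaking C8-O3 bond to be stretched.

Now we go to the calculation. The saddle point it locates carries a single imaginary frequency of 674i cm-1. We take the carbon-oxygen bond that breaks. The path starts from C8-O3 measuring 1.44 Å at the reactant end of the path, and the saddle point shows C8-O3 measuring 2.13 Å at the transition state. The forecast of 2.00 Å for C8-O3 is 0.13 Å shorter than the calculated value and counts as a hit.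

Next we write up the new carbon-carbon bond. The path closes on C8-C2 measuring 1.59 Å at the product end of the path, and the saddle point has C8-C2 measuring 2.42 Å at the transition state. The forecast of 2.30 Å for C8-C2 is 0.12 Å shorter than the calculated value and counts as a hit.

Two contacts of the ring remain on the board. For the carbon-carbon bond that breaks, the path runs from C2-C4 measuring 1.57 Å at the reactant end of the path to C2-C4 measuring 2.40 Å at the transition state. For the carbon-oxygen bond that forms, the saddle point has C4-O3 measuring 2.25 Å, and the path closes on C4-O3 measuring 1.43 Å at the product end of the path.

Lengths are one measure of these four contacts, and bond orders are the next. The charges are IAO charges and the bond orders are of Wiberg's kind, in the IAO basis, at B3LYP-D3(BJ)/def2-SVP. We take the two breaking bonds as a pair: the bond order of C2-C4 at the transition state, 0.22, and that of C8-O3, 0.24, are about the same. The two forming bonds make the other pair: the bond order of C4-O3 at the transition state, 0.15, is smaller than that of C8-C2, 0.28. Now we set each bond against the two ends of its journey. Among the breaking pair, C8-O3 has made 77% of its change in bond order at the transition state, and C2-C4 has made 77% of its change in bond order. Among the forming pair, C8-C2 has made 30% of its change in bond order, and C4-O3 has made 13% of its change in bond order. On average the four forming and breaking bonds stand at 49% of their change in bond order. On where the saddle point stands along the path, the blind forecast that the transition state would be central holds: the saddle point is central. The calculation assigns the step a synchronicity of 0.62 at the transition state. As for the sequence, along the path C2-C4 changes before C8-C2, and along the path C8-O3 changes before C4-O3. Along the path the bonds change in one stage.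

How does the motion at the saddle point divide among the bonds? Of the stretching of the four forming and breaking bonds in the imaginary mode, C8-O3 makes up 32%, and of the stretching of the four forming and breaking bonds in the imaginary mode, C8-C2 makes up 28%.

And the charges? On the oxygen that travels between the two carbons we find O3 with a charge of -0.55 e at the reactant end of the path and O3 with a charge of -0.82 e at the transition state. The migrating carbon has C2 with a charge of 0.06 e at the reactant end of the path and C2 with a charge of -0.04 e at the transition state. The two carbons that stay in place complete the set. One of them has C8 with a charge of 0.23 e at the reactant end of the path and C8 with a charge of 0.17 e at the transition state, and for the other we write C4 with a charge of -0.01 e at the reactant end of the path and C4 with a charge of 0.13 e at the transition state.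

That leaves the energy, and we need to agree on how to count it. Barriers are counted from the minimum at the reactant end of the path; unless something else is named they are given in electronic energy, in the gas phase, at ωB97M-V/def2-TZVP//B3LYP-D3(BJ)/def2-SVP. The exchange as a whole comes with a reaction energy of -2.7 kcal/mol in electronic energy between the minima at the two ends of the path at ωB97M-V/def2-TZVP//B3LYP-D3(BJ)/def2-SVP in the gas phase. For the climb to the saddle point the calculation gives a barrier in electronic energy above the minimum at the reactant end of the path at ωB97M-V/def2-TZVP//B3LYP-D3(BJ)/def2-SVP in the gas phase that comes to 97.0 kcal/mol. The blind forecast of 62.0 kcal/mol for the barrier in electronic energy above the minimum at the reactant end of the path at ωB97M-V/def2-TZVP//B3LYP-D3(BJ)/def2-SVP in the gas phase lies 35.0 kcal/mol under the calculated value.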